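`C/[CH:1]=[CH:4]\[CH2:8][O:6]/[CH:9]=[CH:7]/N1CCCC1`

Six atoms carry every change of this step: C1, C4, C8, O6, C9 and C7, joined in that order in the open chain of `C/[CH:1]=[CH:4]\[CH2:8][O:6]/[CH:9]=[CH:7]/N1CCCC1`. C1 bears a methyl group and is doubly bonded to C4. C4 is attached to the methylene carbon C8, which hangs on the ether oxygen O6. Beyond the oxygen stands a second double bond, between C9 and C7, and C7 carries the nitrogen of a pyrrolidine ring. The two ends of the chain, C7 and C1, are not bonded in the reactant. In the product `C[C@H:1]([CH:4]=[CH2:8])[C@H:7](N1CCCC1)[CH:9]=[O:6]` they are: C7-C1 forms, and O6-C8 breaks. The remaining four bonds change their drawn order. C9-O6 rises to a double bond and becomes the carbonyl of an aldehyde, and C8-C4 rises to a double bond and gives a terminal vinyl group. C7-C9 drops to a single bond, and C4-C1 drops to a single bond. C1 and C7 each end with four different neighbours, so the product has two new stereocentres side by side.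

At the saddle point the reacting atoms form a ring of six, and the optimised structure has the boat shape. The geometry of this saddle point, like those of the minima on both sides, was found at B3LYP-D3(BJ)/def2-SVP in the gas phase; every other level enters as a single point on those geometries.

Two questions are open. How high is the barrier at the geometry's own level? And what number does each other level give for this same saddle point?

A convention comes before the energies: unless something else is named, an energy here is an electronic energy at B3LYP-D3(BJ)/def2-SVP in the gas phase, and a barrier is counted from the reactant at its lowest located minimum. For the geometry's own level the calculation finds a barrier in electronic energy above the reactant at its lowest located minimum at B3LYP-D3(BJ)/def2-SVP in the gas phase that comes to 23.9 kcal/mol. The energy of the step from reactant to aldehyde appears as a -13.4 kcal/mol reaction energy in electronic energy between the separate, relaxed molecules of the two sides at B3LYP-D3(BJ)/def2-SVP in the gas phase.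

The next level keeps the basis set and leaves out the dispersion term. It yields a barrier in electronic energy above the reactant at its lowest located minimum at B3LYP/def2-SVP//B3LYP-D3(BJ)/def2-SVP in the gas phase that comes to 27.0 kcal/mol, beside a -9.9 kcal/mol reaction energy in electronic energy between the separate, relaxed molecules of the two sides at B3LYP/def2-SVP//B3LYP-D3(BJ)/def2-SVP in the gas phase. As for the shift, set against B3LYP-D3(BJ)/def2-SVP, B3LYP/def2-SVP//B3LYP-D3(BJ)/def2-SVP raises the barrier, counted from the reactant at its lowest located minimum, by 3.2 kcal/mol, both in electronic energy in the gas phase.

Next comes another functional with the basis set unchanged. The computed result is a barrier in electronic energy above the reactant at its lowest located minimum at ωB97X-D/def2-SVP//B3LYP-D3(BJ)/def2-SVP in the gas phase that comes to 33.2 kcal/mol, beside a -15.9 kcal/mol reaction energy in electronic energy between the separate, relaxed molecules of the two sides at ωB97X-D/def2-SVP//B3LYP-D3(BJ)/def2-SVP in the gas phase. Here, set against B3LYP-D3(BJ)/def2-SVP, ωB97X-D/def2-SVP//B3LYP-D3(BJ)/def2-SVP raises the barrier, counted from the reactant at its lowest located minimum, by 9.4 kcal/mol, both in electronic energy in the gas phase.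

The remaining level pairs that functional with the triple-zeta basis set. The single points on the same geometries put forward a barrier in electronic energy above the reactant at its lowest located minimum at ωB97X-D/def2-TZVP//B3LYP-D3(BJ)/def2-SVP in the gas phase that comes to 31.0 kcal/mol, and for the step itself a -15.9 kcal/mol reaction energy in electronic energy between the separate, relaxed molecules of the two sides at ωB97X-D/def2-TZVP//B3LYP-D3(BJ)/def2-SVP in the gas phase. For the shift of this level, set against B3LYP-D3(BJ)/def2-SVP, ωB97X-D/def2-TZVP//B3LYP-D3(BJ)/def2-SVP raises the barrier, counted from the reactant at its lowest located minimum, by 7.1 kcal/mol, both in electronic energy in the gas phase.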